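On both sides of the step every bond stays in place, and we draw the same molecule at each end: `C1C(CCCC1)Nc1ncc2c[c:6](n(c2n1)C1CCCC1)[C:3](=[O:2])[N:4]([CH3:5])[CH3:1]`. Carbonyl carbon C3 sits on ring carbon C6 of the fused pyrrole, next door to the ring nitrogen that carries a cyclopentyl group, and N4 carries the methyl groups C1 and C5. The motion is a rotation around the carbon-nitrogen bond in a tertiary amide. C1 and C5 trade places: C1 is on the side of O2 in the form it leaves, C5 in the form it reaches. C1 and C5 are alike in the drawing, so any gap between the ends comes from the shape of the rest. Both energies and geometries were computed with OrbMol v2, a neural network potential.

The forecaster, holding only the drawing and the motion, saw the ends as one structure with the methyl groups exchanged and pictured an almost symmetric profile with one main saddle. The main cost, in that thinking, was the lost donation from the nitrogen lone pair into the carbonyl, and with no polar medium to support the charge-separated form, a simple dialkyl amide seemed to ask for a fair climb. The pyrrole ring looked able to compete with the nitrogen by donating into the carbonyl, although the cyclopentyl group beside it pushed the amide out of the ring plane and weakened that help. Crowding among the methyl groups, the ring and the cyclopentyl group looked more important, for it strained the planar amide and raised the starting point, as in aryl dimethyl amides. At the saddle the forecaster pictured N4 going pyramidal, its lone pair turned away from the carbonyl pi system, and C3-N4 stretching to almost a single bond. C3-O2 was to tighten a little, and the ring was free to rotate toward better conjugation with C3.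

Now we read what the calculation returns. Gas-phase electronic energy is meant, counted from the starting minimum. The turn costs a climb of 13.2 kcal/mol to the saddle point. The barrier rests on one initial conformer. The end minus the start is -0.5 kcal/mol, too little to call one the lower. The guess of 14.5 kcal/mol for the barrier lay 1.3 kcal/mol too high. The potential approximates ωB97M-V in def2-TZVPD.

Next we put the geometry on the board. C3-N4 measures 1.44 Å in the transition structure, against 1.36 Å in the form it leaves and 1.36 Å in the form it reaches. The guess of 1.44 Å for the axis at the transition state met the computed value. In the form it leaves the sum of the three bond angles at N4 is 358°, at the saddle point about 330°, in the form it reaches 358°. Now we follow the methyl groups around. At the saddle point the torsion angle O2-C3-N4-C1 comes to 63°; it is about 0° in the form it leaves and about 165° in the form it reaches. The torsion angle O2-C3-N4-C5 is about -165° in the form it leaves, -59° in the transition state and about 0° in the form it reaches. At the saddle point both groups on N4 lean toward O2, one on each face of the carbonyl plane. Then we look at the carbonyl and its tie to the ring. C3-O2 passes from 1.22 Å through 1.21 Å in the transition structure to 1.22 Å. In the form it leaves C3-C6 is 1.50 Å, at the transition state 1.47 Å, in the form it reaches 1.49 Å. A turn about C3-C6 comes with the motion. Only one of the two ways over the top was followed.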